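`C[N:7](N)[O:5][NH:2][CH2:1]C`

Look first at what sits on the atoms that react. C1 is the methylene carbon of an ethyl group, and it is bonded to N2. N2 carries one hydrogen and is bonded to O5. O5 is bonded in turn to N7, and N7 carries a methyl group and an amino group. You therefore have an open chain that runs C1, N2, O5, N7. What happens to that chain? Here is the reaction as drawn: `C[N:7](N)[O:5][NH:2][CH2:1]C>>C[N:7](N)[CH2:1]C.[O:5]=[NH:2]`.

Read it bond by bond. The new bond is C1-N7, so the ethyl group ends up on N7. C1-N2 breaks, and N7-O5 breaks as well. N2-O5 rises to a double bond, and those two atoms leave as a small separate molecule with the hydrogen still on N2. That is one bond formed and two broken, all in one reaction step. The four atoms C1, N2, O5 and N7 are the reacting atoms, and at the transition state they form a ring of four atoms.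

What can you say from the drawings alone? Let us hear how the forecaster reasoned from them. The forecaster reasoned that a four-center shift of a saturated carbon would be costly because that carbon would have only one orbital to share with its old and new partners. It argued that the weak N7-O5 bond and the new nitrogen-oxygen double bond would pull that cost down somewhat. From that balance it inferred a figure for the barrier. And the sequence of events? The forecaster reasoned that N7-O5 would loosen before C1-N7 formed because it judged N7-O5 the weakest bond. From these structures one would expect a path in two stages. That path should open with a stretch of the nitrogen-oxygen bond and then should pass on to the transfer of the carbon. It concluded that the transition state would be central because partial bond loss and partial bond formation would balance there.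

Carry four questions with you now: how high, where is the top, in what sequence, and in what shape? It is time to leave the drawings and walk the path in the calculation. What follows is electronic energy at B3LYP-D3(BJ)/def2-SVP in the gas phase wherever nothing else is named, with each barrier counted from the minimum at the reactant end of the path. For atoms and bonds, charges are IAO charges and bond orders are Wiberg bond orders in the IAO basis.

Keep your eye on three bonds: C1-N7, C1-N2 and N7-O5. Set each length beside its bond order as you read. 25% into the stretch of the path in which the bonds change, the electronic energy at B3LYP-D3(BJ)/def2-SVP in the gas phase stands at 80.5 kcal/mol above the minimum at the reactant end of the path; C1-N7 is 2.09 Å long (bond order 0.36), C1-N2 is 2.31 Å long (0.46), N7-O5 is 1.44 Å long (0.88).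

Where is the top of the path? The transition state comes at 29% of the stretch of the path in which the bonds change. As to the place of that top, the blind forecast that the transition state would be central does not hold: judged by how far the bond changes have come, the transition state is early. Which of the two bonds at N7 has moved further when you stand there? At the transition state, N7-O5 is less advanced than C1-N7.

And how high is the top? The calculation gives a barrier in electronic energy above the minimum at the reactant end of the path at B3LYP-D3(BJ)/def2-SVP in the gas phase that comes to 81.0 kcal/mol. Right beside it stands a barrier in electronic energy above the minimum at the reactant end of the path at ωB97M-V/def2-TZVP//B3LYP-D3(BJ)/def2-SVP in the gas phase that comes to 84.3 kcal/mol. For the height, the blind forecast of 42.0 kcal/mol for the barrier in electronic energy above the minimum at the reactant end of the path at B3LYP-D3(BJ)/def2-SVP in the gas phase was 39.0 kcal/mol too low.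

Now the sequence. Do the bonds change together or one after the other? Follow the two bonds that break. Along the path C1-N2 changes before N7-O5. Where on the stretch does each of them reach its midpoint? C1-N2 is half changed at 23% of the stretch of the path in which the bonds change, and N7-O5 is half changed at 51% of that stretch. And the new bond? C1-N7 is half changed at 33% of that stretch. Read those places side by side for yourself. The blind forecast that N7-O5 would change before C1-N7 along the path does not hold: along the path N7-O5 lags behind C1-N7.

What of the shape of the whole path? The forecast that the path would run in two stages does not hold: along the path the bonds change in one stage.

Go on past the top to the far side of the stretch, and read the same three bonds once more. 99% into the stretch of the path in which the bonds change, the electronic energy at B3LYP-D3(BJ)/def2-SVP in the gas phase stands at 15.0 kcal/mol above the minimum at the reactant end of the path; C1-N7 is 1.45 Å long (bond order 0.99), C1-N2 is 3.19 Å long (0.00), N7-O5 is 2.25 Å long (0.13). Mind you, the point at 99% of that stretch is not the path's end: its energy stands 14.7 kcal/mol above the minimum at the product end of the path. The step shows a reaction energy of 0.3 kcal/mol in electronic energy between the minima at the two ends of the path at B3LYP-D3(BJ)/def2-SVP in the gas phase.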